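How does this imidate turn into its amide, and how high is the climb on the way?

Start with the drawing: `C[C:8]([O:2][C@@H:5](C(F)F)[CH:4]=[CH2:9])=[NH:1]>>C[C:8](=[O:2])[NH:1][CH2:9]/[CH:4]=[CH:5]/C(F)F`. On the left, C5 carries the difluoromethyl group and a hydrogen, and it is joined to O2 and to C4. C4 is double-bonded to the methylene end C9. O2 is joined to C8, which carries a methyl group and a double bond to N1, and N1 bears one hydrogen. On the right, the difluoromethyl group still sits on C5, now at one end of the double bond between C4 and C5. As drawn, from left to right, this step is a [3,3]-sigmatropic rearrangement of an allylic imidate to an amide (the Overman type).

Now read the changes off the two sides. N1-C9 forms and O2-C5 breaks. Meanwhile C8-O2 rises to a double bond, C5-C4 rises to a double bond, N1-C8 drops to a single bond and C4-C9 drops to a single bond. The reacting atoms N1, C8, O2, C5, C4 and C9 form a ring of six atoms at the transition state, in a chair shape.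

What would one expect from these structures alone? The forecaster reasoned that the amide should be much more stable than the imidate. It reasoned that so strong a driving force should place the transition state early. The forecaster expected O2-C5 to change before N1-C9, since oxygen should be a good leaving group. The forecaster reasoned that the difluoromethyl group on C5 should make the stretching of O2-C5 harder and raise the barrier. It pictured a single step with one transition state and no intermediate.

Before we walk the path, a word on the energies: unless the sentence names something else, read every energy as electronic energy at B3LYP-D3(BJ)/def2-SVP in the gas phase and every barrier as measured from the minimum at the reactant end of the path. For the bonds, by bond order is meant the Wiberg bond order in the IAO basis.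

Where does the transition state lie? The transition state lies at 40% of the stretch of the path in which the bonds change. Look at N1-C9 and O2-C5 at that point: 40% into the stretch of the path in which the bonds change, the electronic energy at B3LYP-D3(BJ)/def2-SVP in the gas phase stands at 36.8 kcal/mol above the minimum at the reactant end of the path; N1-C9 is 2.15 Å long (bond order 0.34), O2-C5 is 1.89 Å long (0.43).

How high is the climb? The calculation has a 41.8 kcal/mol barrier in electronic energy above the minimum at the reactant end of the path at ωB97M-V/def2-TZVP//B3LYP-D3(BJ)/def2-SVP in the gas phase. The path's own profile gives a 36.8 kcal/mol barrier in electronic energy above the minimum at the reactant end of the path at B3LYP-D3(BJ)/def2-SVP in the gas phase. The blind forecast of 29.0 kcal/mol for the barrier in electronic energy above the minimum at the reactant end of the path at B3LYP-D3(BJ)/def2-SVP in the gas phase turned out 7.8 kcal/mol too low.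

On the place of the transition state, the blind forecast that the transition state would be early does not hold: the two forming and breaking bonds have made 43% of their change in bond order at the transition state, on average: by that measure (under 40% early, over 60% late) it is central; where it lies on the way, in per cent of the stretch, is another measure.

Do O2-C5 and N1-C9 change together or one after the other? O2-C5 reaches half of its change at 39% of the stretch of the path in which the bonds change. N1-C9 reaches half of its change at 52% of that stretch. The blind forecast that O2-C5 would change before N1-C9 along the path has the numbers leaning in its favour: they put O2-C5 ahead, though not by enough on every measure for a firm call.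

As for the number of stages, the forecast that the path would run in one stage holds: the path has a single stage.

Then take N1-C9 and O2-C5 once more: 96% into the stretch of the path in which the bonds change, the electronic energy at B3LYP-D3(BJ)/def2-SVP in the gas phase stands at 9.2 kcal/mol above the minimum at the reactant end of the path; N1-C9 is 1.55 Å long (bond order 0.92), O2-C5 is 2.31 Å long (0.04). From the point at 96% of that stretch the energy has 28.7 kcal/mol yet to fall to the minimum at the product end of the path. The step comes to a reaction energy of -19.5 kcal/mol in electronic energy between the minima at the two ends of the path at B3LYP-D3(BJ)/def2-SVP in the gas phase.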